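Look with me at what sits on and next to the reacting atoms in this reaction: `C1CC1[N+:3](=[CH2:1])[O-:7].O=C1OC[CH:5]=[CH:6]1>>O=C1OC[C@@H:5]2[O:7][N:3](C3CC3)[CH2:1][C@H:6]12`. Start with the nitrone, `C1CC1[N+:3](=[CH2:1])[O-:7]`. Its carbon end, C1, is a methylene end: you see two hydrogens on it and the double bond to N3. N3 carries the formal plus charge. It also bears O7, with the formal minus charge, and a cyclopropyl group, attached through one carbon of that small ring. What about the other partner, `O=C1OC[CH:5]=[CH:6]1`? You are looking at a cyclic ester, closed through the carbonyl carbon, the ring oxygen, a methylene carbon, C5 and C6. C5 and C6 each hold one hydrogen. The carbonyl carbon stands next to C6, and the methylene carbon, which carries the ring oxygen, stands next to C5. So the two alkene carbons have different neighbours.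

As drawn, from left to right, this step is a 1,3-dipolar cycloaddition of a nitrone to an alkene.

What changes between the two sides of the arrow? Two bonds form. C1-C6 joins the methylene end of the nitrone to the alkene carbon beside the carbonyl group. O7-C5 joins the nitrone oxygen to the alkene carbon beside the ring methylene. C1-N3 drops to a single bond, and C6-C5 drops to a single bond. N3-O7 is drawn single on both sides. Does any atom leave? None does: every atom of both partners stays in the product, `O=C1OC[C@@H:5]2[O:7][N:3](C3CC3)[CH2:1][C@H:6]12`. Now read that product. You find N3 with three single bonds, to O7, to C1 and to the cyclopropyl group, and the formal charges on N3 and O7 are gone. The cyclic ester is still there, with its carbonyl group and ring oxygen as they were. It now shares C5-C6 with a second ring, closed through O7, N3 and C1. C5 and C6 are stereocentres as drawn, each still with its hydrogen. And at the saddle point? There the reacting atoms C1, N3, O7, C5 and C6 form a ring of five atoms, and the shape is endo.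

Energies are electronic, at B3LYP-D3(BJ)/def2-SVP in the gas phase, counted from the complex of the two partners; how far a bond has come means the share made of its change in Wiberg bond order between the path's two ends. The barrier comes to 13.2 kcal/mol, the reaction energy to -18.7 kcal/mol. The saddle point has C1-C6 at 2.17 Å (bond order 0.39) and O7-C5 at 1.97 Å (bond order 0.43). On the mean the two forming bonds have come 43% of their way at the saddle point; the 415 steps of its class computed alike show a median of 39%, eight of ten between 30% and 42%: this step lies at the upper edge of that span, within a point of its end. Halved at the median of their reaction energies, -20.9 kcal/mol, these steps show a median of 37% at the saddle points of the more downhill half and of 41% in the other half: in this class the bonds have come less far at the saddle points of the more downhill steps; this step is of the less downhill half. Its class beside two others computed alike, in the order of their median reaction energies; each gives that median and the median of how far the bonds have come at the saddle points: 1,461 steps of the kind a 1,3-dipolar cycloaddition of a nitrile oxide to an alkene: -34.6 kcal/mol, 26%; this step's own class, 415 steps: -20.9 kcal/mol, 39%; 42 steps of the kind a Chugaev elimination: +2.6 kcal/mol, 45%. A next step of this step's class has 9 points to allow for around the class's median: eight of ten or more of its steps keep within that; less far the more downhill that next step is. At the more reliable ωB97M-V/def2-TZVP the median reaction energy for the 1,3-dipolar cycloaddition of a nitrile oxide to an alkene would be about -45 kcal/mol in place of -34.6 kcal/mol.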